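`CCOC(=O)/[CH:7]=[CH:1]/[O:2][CH2:4][C:5]#[CH:9]>>CCOC(=O)[C@H:7]([CH:9]=[C:5]=[CH2:4])[CH:1]=[O:2]`

`COC(=O)c1ccc(/[CH:7]=[CH:1]/[O:2][CH2:4][C:5]#[CH:9])cc1>>COC(=O)c1ccc([C@H:7]([CH:9]=[C:5]=[CH2:4])[CH:1]=[O:2])cc1`

Each of the two reactions drawn here, read from left to right, is a propargyl Claisen-type [3,3]-sigmatropic rearrangement to an allene.

Both reactions share one reacting chain of six atoms: C7, C1, O2, C4, C5 and C9. In each reactant, C7 and C1 are joined by a double bond, and C1 carries the ether oxygen O2. O2 is bonded to the methylene carbon C4, and C4 is bonded to C5, which is joined to the terminal carbon C9 by a triple bond. Each reactant is therefore an enol ether with a propargyl group on oxygen. In both reactions, the new bond C7-C9 forms and the bond O2-C4 breaks. In the same step, C1-O2 rises to a double bond, C7-C1 drops to a single bond, C4-C5 rises to a double bond, and C5-C9 drops from a triple to a double bond. The one group that is changed sits directly on C7, an atom that gains a bond. In the ethoxycarbonyl member, this group is an ethyl ester attached to C7 through its carbonyl carbon. In the 4-(methoxycarbonyl)phenyl member, it is a benzene ring attached to C7 through one ring carbon, with a methyl ester on the opposite ring carbon. Each product is an aldehyde that also carries an allene: C1 and O2 form the aldehyde group, and C4, C5 and C9 form the allene, with C4 as its methylene end. In each product, C7 is a stereocentre bearing one hydrogen, the aldehyde carbon C1, the allene carbon C9 and the changed group.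

A gap is called only where it is larger than 1.0 kcal/mol; for either member a barrier is the height above the reactant at its lowest located minimum; the energies in both media rest on the geometries optimised in the gas phase; all barriers here are electronic energies from one level, B3LYP-D3(BJ)/def2-SVP. In the gas phase the calculation gives 30.2 kcal/mol for the ethoxycarbonyl member and 27.1 kcal/mol for the 4-(methoxycarbonyl)phenyl member; the gap is 3.1 kcal/mol, and the lower barrier is the 4-(methoxycarbonyl)phenyl member's. The barriers in a conductor-like polarizable continuum model of acetonitrile are 30.6 kcal/mol for the ethoxycarbonyl member and 28.2 kcal/mol for the 4-(methoxycarbonyl)phenyl member, a gap of 2.4 kcal/mol with the 4-(methoxycarbonyl)phenyl member as the lower. Between the gas phase and the conductor-like model of acetonitrile the two barriers move by +0.4 kcal/mol (the ethoxycarbonyl member) and +1.1 kcal/mol (the 4-(methoxycarbonyl)phenyl member): the gap (the 4-(methoxycarbonyl)phenyl member's barrier less the ethoxycarbonyl member's) goes from -3.1 kcal/mol to -2.4 kcal/mol and so moves by 0.7 kcal/mol. Taking the counted pairs of the class together, 79 pairs of 54 reactions, 0.5 kcal/mol is the median size of a barrier's move and 0.4 kcal/mol that of a gap's; eight of ten gaps move by 0.7 kcal/mol or less; among the 64 pairs with a called gap in the gas phase the order is the same in the conductor-like model of acetonitrile for 62, the other way round for none and too close to call for 2; this pair is one of those counted. Where a further pair of the class comes in, the estimate of the gap in the conductor-like model of acetonitrile is the gap in the gas phase, to within 0.7 kcal/mol in eight cases of ten; a barrier by itself moves by 0.5 kcal/mol in the median, more than a gap (0.4 kcal/mol) but less than twice as far; the 0.7 kcal/mol comes from the spread of the gaps' moves and says nothing of the error of the continuum model. This pair's gap moves by 0.7 kcal/mol, within the allowance of 0.7 kcal/mol; and the order stands: the lower barrier is the 4-(methoxycarbonyl)phenyl member's in the gas phase and in the conductor-like model of acetonitrile.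

How often such an estimate holds was counted on some computed cases of the class; for further cases it may hold less often.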